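The question is how high the barrier of the step `O=[N+]([O-])/[CH:6]=[CH:4]/[CH:1]=[CH2:3].O=C1C[C:8](=[CH2:7])C(=O)O1>>O=C1C[C@@:8]2(C(=O)O1)[C@H:6]([N+](=O)[O-])[CH:4]=[CH:1][CH2:3][CH2:7]2` stands, how long the two forming bonds are at its transition state, and what kind of transition state it is.

The forecaster's first thought on seeing the structures was that the nitro group should leave the diene electron poor. The ring with its two carbonyl groups should do the same to the alkene, so both molecules would pull electron density in the same direction. The forecaster reasoned that the orbital match would therefore be weak. It reasoned that closing C6-C8 would build a quaternary carbon next to the nitro-bearing carbon. The forecaster judged that these two points would push the barrier up once the loss of translational and rotational freedom was counted. The forecaster expected C3-C7 to run ahead between the two unsubstituted ends, and C6-C8 should stay stretched out with the nitro-bearing carbon held off from the quaternary centre. The forecaster concluded that the transition state would be central, because the two molecules would have to distort appreciably without a strong driving force at the saddle point.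

The drawn reaction comes next. The step drawn here, read from left to right, is a Diels-Alder reaction. Partner A is `[CH2:3]=[CH:1]/[CH:4]=[CH:6]/[N+](=O)[O-]`, which bears C1, C3, C4 and C6, and partner B is `[CH2:7]=[C:8]1CC(=O)OC1=O`, which bears C7 and C8. C6 bears the nitro group, and C3 and C7 are methylene ends. C8 belongs to a five-membered ring with two carbonyl groups and is bonded directly to one of them. Two bonds form, C3-C7 and C6-C8. The product holds a new six-membered ring of C1, C3, C4, C6, C7 and C8. C1-C4 rises to a double bond, C3-C1 drops to a single bond, C4-C6 drops to a single bond, and C7-C8 drops to a single bond. The transition state in question is the endo one.

What follows is free energy (harmonic, 1 M) at ωB97M-V/def2-TZVP on geometries from B3LYP-D3(BJ)/def2-SVP in the gas phase wherever nothing else is named, with each barrier counted from the separated molecules. The whole step comes with a reaction energy of -27.4 kcal/mol in free energy (harmonic, 1 M) between the separate, relaxed molecules of the two sides at ωB97M-V/def2-TZVP//B3LYP-D3(BJ)/def2-SVP in the gas phase. Splitting the electronic climb into its parts, the 18.7 kcal/mol of electronic energy to distort partner A, the 11.2 kcal/mol of electronic energy to distort partner B and the electronic interaction energy of -20.4 kcal/mol between them add up to the barrier of 9.5 kcal/mol in electronic energy above the separated molecules at B3LYP-D3(BJ)/def2-SVP in the gas phase. Turning to free energy, the step needs a barrier of 31.7 kcal/mol in free energy (harmonic, 1 M) above the separated molecules at ωB97M-V/def2-TZVP//B3LYP-D3(BJ)/def2-SVP in the gas phase. The blind forecast of 32.0 kcal/mol for the barrier in free energy (harmonic, 1 M) above the separated molecules at ωB97M-V/def2-TZVP//B3LYP-D3(BJ)/def2-SVP in the gas phase came out 0.3 kcal/mol too high, which counts as a hit.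

The saddle point itself has a single imaginary frequency of 433i cm-1, and the path has a single stage. The optimised structure has C3-C7 at 2.06 Å at the transition state. The forecast of 2.15 Å for C3-C7 came out 0.09 Å too long, which counts as a hit. The other forming bond stands as C6-C8 at 2.53 Å. The forecast of 2.55 Å for C6-C8 came out 0.02 Å too long, which counts as a hit. The two bonds finish as C3-C7 at 1.54 Å at the product end of the path and C6-C8 at 1.57 Å.

How far have the bonds come? The bond orders are of Wiberg's kind, in the IAO basis and the charges are IAO charges, at B3LYP-D3(BJ)/def2-SVP. The saddle point carries a bond order of 0.47 for C3-C7 at the transition state and a bond order of 0.21 for C6-C8. Along the diene chain the calculation has a bond order of 1.38 for C1-C4, a bond order of 1.43 for C3-C1 and a bond order of 1.49 for C4-C6. The old alkene of partner B stands at a bond order of 1.44 for C7-C8. C3-C7 makes up 75% of the stretching of the two forming bonds in the imaginary mode, and C6-C8 makes up 25% of the stretching of the two forming bonds in the imaginary mode. C3-C7 has covered 46% of the way to its product bond order at the transition state, and C6-C8 has covered 22% of the way to its product bond order. On average the two forming bonds stand at 34% of their change in bond order. As to the character of this saddle point, the blind forecast that the transition state would be central does not hold: this is an early transition state.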